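In `CO[CH:8](C)[N:3]=[C:4]=O` the carbon C8 carries a methoxy group, a methyl group and the hydrogen H8, and it is bonded to N3. N3 is doubly bonded to C4, and C4 has a double bond to oxygen. The partner `[CH:2]#[CH:7]` brings a triple bond between C7 and C2, with one hydrogen on each carbon. The product `[CH2:2]=[CH:7][C:4](=O)/[N:3]=[C:8](/C)OC` shows which changes belong to this one step. H8 leaves C8 and ends on C2: C8-H8 breaks and C2-H8 forms. C4-C7 forms as well, and C4 now bears its oxygen and a vinyl group. C8-N3 rises to a double bond and C4-N3 drops to a single bond, while C7-C2, a triple bond in the reactant, is a double bond in the product. The methoxy and methyl groups stay on C8.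

At the saddle point the reacting atoms C8, H8, C2, C7, C4 and N3 form a ring of six atoms. This saddle point and the minima on both sides were optimised at B3LYP-D3(BJ)/def2-SVP in the gas phase, and every other level here is a single point on those geometries. How high does the saddle point lie, and how far does that number differ from level to level? Unless something else is named, an energy here is an electronic energy at B3LYP-D3(BJ)/def2-SVP in the gas phase, and a barrier is counted from the separated molecules.

For the single point that keeps the basis set of the optimisation, set against B3LYP-D3(BJ)/def2-SVP, B3LYP/def2-SVP//B3LYP-D3(BJ)/def2-SVP raises the barrier, counted from the separated molecules, by 4.9 kcal/mol, both in electronic energy in the gas phase. For the single point with another functional and another basis set, set against B3LYP-D3(BJ)/def2-SVP, ωB97M-V/def2-TZVP//B3LYP-D3(BJ)/def2-SVP raises the barrier, counted from the separated molecules, by 8.6 kcal/mol, both in electronic energy in the gas phase.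

What, then, are the barriers themselves? The barrier in electronic energy above the separated molecules in the gas phase, always with the saddle point and the minima on both sides as optimised at B3LYP-D3(BJ)/def2-SVP, comes to 27.9 kcal/mol at B3LYP-D3(BJ)/def2-SVP, 32.9 kcal/mol at B3LYP/def2-SVP and 36.6 kcal/mol at ωB97M-V/def2-TZVP.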